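Note to self on this step, so that I can rebuild it later without looking anything up. The forecaster could see the structures, the bonds that change, the level, the medium and the questions asked; it could see no number from the calculation.

The step as drawn is `CC(=O)[CH:9]=[N+:3]=[N-:5].CC(C)[C:4]#[C:8]C>>CC(=O)[C@@H:9]1[N:3]=[N:5][C:4](C(C)C)=[C:8]1C`. As drawn, from left to right, this step is a 1,3-dipolar cycloaddition of a diazo compound to an alkyne. Partner A is `CC(=O)[CH:9]=[N+:3]=[N-:5]`, which bears N3, N5 and C9, and partner B is `C[C:8]#[C:4]C(C)C`, which bears C4 and C8.

Reading the drawing first. In partner A, C9 carries one hydrogen and the acetyl group, N3 sits between C9 and N5, and N5 is the terminal atom of the chain. In partner B, C4 carries the isopropyl group and C8 carries the methyl group. Two bonds form, C9-C8 and N5-C4, and they close a five-membered ring made of C9, N3, N5, C4 and C8. C9-N3 is drawn double in partner A and single in the ring. C8-C4 is drawn triple in partner B and double in the ring. In the product, C9 is the ring atom with a hydrogen and four single bonds.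

Now the forecaster's line of thought, from those structures alone. The forecaster reasoned that the acetyl group would pull electron density from C9 and leave the diazo unit less reactive than one without that group. It expected partner B to be electron-rich and awkward to approach at C4 with its isopropyl group. The forecaster thought the s-trans arrangement would turn the carbonyl oxygen away from the nitrogen end and give up a small stabilising alignment. The forecaster inferred from those points a figure for the barrier above the complex of the two partners.

For the transition state, the forecaster expected the two new bonds to grow unevenly. C9 should be the softer and more nucleophilic end of the dipole, so C9-C8 should be the shorter of the two forming bonds. The isopropyl group on C4 should also push N5 away and stretch N5-C4. The forecaster concluded with a distance for each of the two. The forecaster judged that both new bonds would still be long and that the transition state would be central.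

Then the calculation. The optimised saddle point has a single imaginary frequency of 448i cm-1. The mode involves both new contacts: of the stretching of the two forming bonds in the imaginary mode, C9-C8 makes up 59%.

Start with the carbon-carbon contact, which spans a C9-C8 distance of 2.30 Å at the transition state. The forecast of 2.25 Å for C9-C8 proved 0.05 Å too short, which counts as a hit. The nitrogen-carbon contact in the same structure shows an N5-C4 distance of 2.20 Å. The forecast of 2.50 Å for N5-C4 proved 0.30 Å too long. The guess that C9-C8 would be the shorter forming bond does not hold. For scale, the ring at the other end has a C9-C8 distance of 1.51 Å at the product end of the path and an N5-C4 distance of 1.43 Å.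

How far have the bonds come at the saddle point? By bond order is meant the Wiberg bond order in the IAO basis, by charge the IAO charge, at B3LYP-D3(BJ)/def2-SVP. The two new contacts carry a C9-C8 bond order of 0.28 at the transition state and an N5-C4 bond order of 0.30. The multiple bonds of the partners carry a C9-N3 bond order of 1.25, a C8-C4 bond order of 2.45 and an N3-N5 bond order of 2.27. On average the two forming bonds stand at 28% of their change in bond order. C9-C8 and N5-C4 are about equally far along at the transition state. The blind forecast that the transition state would be central does not hold: this is an early transition state. Along the path the bonds change in one stage.

Energies next. Unless something else is named, an energy here is an electronic energy at ωB97M-V/def2-TZVP on geometries from B3LYP-D3(BJ)/def2-SVP in the gas phase and a barrier is counted from the complex of the two partners. Among the frontier orbitals, partner A has the HOMO of partner A at -6.9 eV at B3LYP-D3(BJ)/def2-SVP and the LUMO of partner A at -2.2 eV at B3LYP-D3(BJ)/def2-SVP. Partner B has the HOMO of partner B at -6.8 eV at B3LYP-D3(BJ)/def2-SVP and the LUMO of partner B at 1.2 eV at B3LYP-D3(BJ)/def2-SVP. The gap from the HOMO of partner A to the LUMO of partner B at B3LYP-D3(BJ)/def2-SVP, 8.1 eV, is larger than the gap from the HOMO of partner B to the LUMO of partner A at B3LYP-D3(BJ)/def2-SVP, 4.6 eV.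

Across the whole step the calculation has a reaction energy that comes to -41.9 kcal/mol in electronic energy between the minima at the two ends of the path at ωB97M-V/def2-TZVP//B3LYP-D3(BJ)/def2-SVP in the gas phase. Last comes the climb to the saddle point, and the computed value is a barrier of 25.5 kcal/mol in electronic energy above the complex of the two partners at ωB97M-V/def2-TZVP//B3LYP-D3(BJ)/def2-SVP in the gas phase. The blind forecast of 21.0 kcal/mol for the barrier in electronic energy above the complex of the two partners at ωB97M-V/def2-TZVP//B3LYP-D3(BJ)/def2-SVP in the gas phase proved 4.5 kcal/mol too low.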